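A forecaster looking at this case could see the drawn structures, the two bonds that change, the level and the medium, and it could see no number of the calculation. The reaction as drawn is `c1cc(Cl)c(NC(=O)c2n3c(S(=O)(=O)CC3)n[c:9]2[Cl:5])c(Cl)c1.C1CCC[NH:7]1>>C1[NH+:7]([c:9]2c(C(Nc3c(Cl)cccc3Cl)=O)n3c(n2)S(=O)(=O)CC3)CCC1.[Cl-:5]`. The substrate carries Cl5 on C9, a carbon of a five-membered ring with two nitrogens, and in the pyrrolidine N7 bears a hydrogen. C9-N7 forms and C9-Cl5 breaks. In the product N7 bears a formal positive charge, and Cl5 is chloride. The change drawn is an attack by a neutral amine at a chlorine-bearing heteroaryl carbon.

The forecaster reasoned that the five-membered ring would normally be electron-rich and a poor partner for such an attack. The forecaster judged that the carboxamide group and the cyclic sulfonyl group would withdraw electron density, and that the ring nitrogen beside C9 could take up negative charge. The forecaster concluded that C9 should be reasonably electrophilic. The forecaster argued that charge separation would be the main penalty in the gas phase. The forecaster pictured nitrogen attack and chloride loss as coupled. The amide hydrogen and the hydrogen on N7 were expected to lean toward the departing chloride, which should ease the charge separation and let chloride leave somewhat earlier. The forecaster expected C9-N7 to be largely formed at the transition state, yet longer than a normal single bond, and it expected C9-Cl5 to be clearly stretched. The forecaster thought that the electronic cost of an uncatalysed attack in the gas phase would weigh on the barrier, and that bringing two molecules together would add an entropic cost. The forecaster assumed that the activating groups and the leaning hydrogens would offset part of this.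

The neural network potential OrbMol v2 produced both geometries and energies. Barriers count from the separate molecules, as gas-phase free energy (298 K and 1 atm, low modes after Grimme). Charges and Wiberg bond orders were computed with GFN2-xTB.

The calculation puts the step at a barrier of 31.2 kcal/mol. The blind guess of 38.0 kcal/mol for the barrier came out 6.8 kcal/mol too high. The barrier is that of a single initial conformer.

Between the two partners, the pyrrolidine has given up electron density at the transition state, and the substrate has taken up electron density at the transition state.

For the new bond, the optimised structures show C9-N7 of length 1.44 Å at the end of the path and a C9-N7 distance of 1.80 Å at the transition state. The forecast of 1.75 Å for C9-N7 was 0.05 Å too short. The saddle point also carries a C9-N7 bond order of 0.50.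

The bond to chlorine has a C9-Cl5 bond order of 0.86. The computed geometries set a C9-Cl5 distance of 1.71 Å in the path's first minimum beside C9-Cl5 measuring 1.84 Å at the saddle. The guess of 2.25 Å for C9-Cl5 came out 0.41 Å too long. The potential imitates ωB97M-V in def2-TZVPD. The energy of the saddle point was lowered by three tenths of a kcal/mol, to match DFT on similar steps. Not drawn is a hydrogen bond at the start, from a hydrogen on nitrogen of the substrate to N7.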